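When `[CH2:2]=[N+:5]([O-:7])c1ccccc1` meets `[CH:1]#[C:9]OC`, which carbon of the triple bond ends up joined to oxygen?

Start with what the drawing offers. One partner carries a chain of three atoms: the methylene carbon C2, double-bonded to N5, which bears the phenyl ring, a positive charge and the oxygen O7 with its negative charge. The other partner has two carbons in its triple bond: C1, which bears a hydrogen, and C9, which bears the methoxy group. Each end of the chain, C2 and O7, needs a new partner, and the triple bond offers two. That gives two ways of pairing them.

The substituted carbon at oxygen path is `c1ccc([N+:5](=[CH2:2])[O-:7])cc1.CO[C:9]#[CH:1]>>CO[C:9]1=[CH:1][CH2:2][N:5](c2ccccc2)[O:7]1`. Here C2-C1 and O7-C9 form, and the ring product is `CO[C:9]1=[CH:1][CH2:2][N:5](c2ccccc2)[O:7]1`. The substituted carbon at carbon path crosses the pairing: C2-C9 and O7-C1 form, and the ring product is `CO[C:9]1=[CH:1][O:7][N:5](c2ccccc2)[CH2:2]1`. On both paths C2-N5 drops to a single bond and C1-C9 drops to a double bond, and the reacting atoms form a ring of five atoms at the transition state.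

Three questions stay open. How high is the barrier on each path? How do the two reaction energies stand? And what tells the two transition states apart?

Take the barriers. The level is ωB97M-V/def2-TZVP//B3LYP-D3(BJ)/def2-SVP in the gas phase and the energies are given in electronic energy, unless something else is named; a barrier is counted from the separated molecules. Both paths set out from the same two molecules. In the calculation, from the substituted carbon at carbon path to the substituted carbon at oxygen path the barrier in electronic energy above the separated molecules at ωB97M-V/def2-TZVP//B3LYP-D3(BJ)/def2-SVP in the gas phase goes down by 2.8 kcal/mol, from 10.8 kcal/mol to 8.0 kcal/mol. The substituted carbon at oxygen path is favoured over the substituted carbon at carbon path, of the paths computed. A second pair of barriers stands beside these: the barrier in electronic energy above the separated molecules at B3LYP-D3(BJ)/def2-SVP in the gas phase on the substituted carbon at carbon path, 5.7 kcal/mol, is higher than that on the substituted carbon at oxygen path, 2.8 kcal/mol.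

Now the two ring products, which differ in the carbon bonded to O7. The reaction energy in electronic energy between the separate, relaxed molecules of the two sides at ωB97M-V/def2-TZVP//B3LYP-D3(BJ)/def2-SVP in the gas phase on the substituted carbon at carbon path, -57.4 kcal/mol, is higher than that on the substituted carbon at oxygen path, -64.5 kcal/mol.

Next come the transition states themselves. Bond orders are Wiberg bond orders in the IAO basis and charges are IAO charges, at B3LYP-D3(BJ)/def2-SVP. How far have the forming bonds come on each path? The transition state is early in both paths, and the two paths are about the same in the mean share of their change in bond order that the two forming bonds have made and the synchronicity, all at the transition state.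

That leaves the charges on the reacting atoms, taken one pair at a time. Begin with the two carbons of the triple bond. The substituted carbon at oxygen path has -0.34 e on C1 at the transition state of the substituted carbon at oxygen path beside 0.20 e on C9. The substituted carbon at carbon path has -0.28 e on C1 at the transition state of the substituted carbon at carbon path beside 0.11 e on C9.

Then the two ends of the chain. At the methylene end, the charge on C2 at the transition state of the substituted carbon at oxygen path, -0.17 e, is more positive than that at the transition state of the substituted carbon at carbon path, -0.20 e. At the other end, the atom drawn with the negative charge, the charge on O7 at the transition state of the substituted carbon at oxygen path, -0.50 e, is more negative than that at the transition state of the substituted carbon at carbon path, -0.44 e.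

Does the charge on O7 at the transition state go with the barrier in this pair?

In this pair the lower barrier in electronic energy above the separated molecules at ωB97M-V/def2-TZVP//B3LYP-D3(BJ)/def2-SVP in the gas phase goes with the more negative charge on O7 at the transition state.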